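I start from the bonds in `c1ccc(-[c:7]2nc[cH:1][n:3][n:4]2)cc1.CS[C:5]#[CH:9]>>CS[c:5]1[c:7](-c2ccccc2)nc[cH:1][cH:9]1.[N:3]#[N:4]`. C7-C5 has to form, and C1-C9 has to form. C7-N4 has to break, and N3-C1 has to break. That makes two new bonds and two broken ones. I check the atoms. The six-membered ring of `c1ccc(-[c:7]2nc[cH:1][n:3][n:4]2)cc1` holds C7, C1, N3 and N4, with N3 bonded to N4, and C7 carries the phenyl ring. In `[CH:9]#[C:5]SC`, C5 carries the sulfur with its methyl group, and C9 carries a hydrogen. N3 and N4 stay bonded to each other and leave as `N#N`. C5 and C9 end up in the six-membered ring of `CS[c:5]1[cH:9][cH:1]cn[c:7]1-c1ccccc1`, where the sulfur on C5 sits next to C7, and C7 keeps the phenyl ring.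

Now I name the step. The step drawn here, read from left to right, is a Diels-Alder reaction of a triazine or pyridazine with an alkyne in which dinitrogen leaves in the same kinetic step. From the saddle point the path followed at this level leads down to the aromatic ring and N2 and passes the bicyclic adduct's geometry without stopping at a minimum.

I fix the ground next. The saddle point and the minima on both sides were optimised at B3LYP-D3(BJ)/def2-SVP in the gas phase. Every other level here is a single point on those geometries. Two questions are open. How high is the barrier? How far does that number differ from level to level?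

One convention comes before any energy: unless something else is named, an energy here is an electronic energy at B3LYP-D3(BJ)/def2-SVP in the gas phase, and a barrier is counted from the separated molecules. At the geometry's own level, the calculation gives a barrier in electronic energy above the separated molecules at B3LYP-D3(BJ)/def2-SVP in the gas phase that comes to 17.7 kcal/mol. For the overall step, I write down a reaction energy of -94.4 kcal/mol in electronic energy between the separate, relaxed molecules of the two sides at B3LYP-D3(BJ)/def2-SVP in the gas phase.

I take the other levels one at a time now, and B3LYP/6-31G(d) comes up. Its single point carries a barrier in electronic energy above the separated molecules at B3LYP/6-31G(d)//B3LYP-D3(BJ)/def2-SVP in the gas phase that comes to 28.1 kcal/mol. For the overall step, I note a reaction energy of -89.0 kcal/mol in electronic energy between the separate, relaxed molecules of the two sides at B3LYP/6-31G(d)//B3LYP-D3(BJ)/def2-SVP in the gas phase. In electronic energy in the gas phase, the change from B3LYP-D3(BJ)/def2-SVP to B3LYP/6-31G(d)//B3LYP-D3(BJ)/def2-SVP raises the barrier, counted from the separated molecules, by 10.4 kcal/mol.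

I keep that basis set and turn to B3LYP-D3(BJ)/6-31G(d). Here I find a barrier in electronic energy above the separated molecules at B3LYP-D3(BJ)/6-31G(d)//B3LYP-D3(BJ)/def2-SVP in the gas phase that comes to 17.0 kcal/mol. The overall step carries a reaction energy of -95.3 kcal/mol in electronic energy between the separate, relaxed molecules of the two sides at B3LYP-D3(BJ)/6-31G(d)//B3LYP-D3(BJ)/def2-SVP in the gas phase. In electronic energy in the gas phase, the change from B3LYP-D3(BJ)/def2-SVP to B3LYP-D3(BJ)/6-31G(d)//B3LYP-D3(BJ)/def2-SVP moves the barrier, counted from the separated molecules, by 0.7 kcal/mol, which counts as about the same.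

Now I change the basis set and reach B3LYP-D3(BJ)/def2-TZVP. This single point has a barrier in electronic energy above the separated molecules at B3LYP-D3(BJ)/def2-TZVP//B3LYP-D3(BJ)/def2-SVP in the gas phase that comes to 20.7 kcal/mol. I write beside it a reaction energy of -93.7 kcal/mol in electronic energy between the separate, relaxed molecules of the two sides at B3LYP-D3(BJ)/def2-TZVP//B3LYP-D3(BJ)/def2-SVP in the gas phase. In electronic energy in the gas phase, the change from B3LYP-D3(BJ)/def2-SVP to B3LYP-D3(BJ)/def2-TZVP//B3LYP-D3(BJ)/def2-SVP raises the barrier, counted from the separated molecules, by 3.0 kcal/mol.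

Another functional with another basis set comes now: M06-2X/6-311+G(d,p). The calculation there has a barrier in electronic energy above the separated molecules at M06-2X/6-311+G(d,p)//B3LYP-D3(BJ)/def2-SVP in the gas phase that comes to 21.0 kcal/mol. For the overall step, I record a reaction energy of -96.9 kcal/mol in electronic energy between the separate, relaxed molecules of the two sides at M06-2X/6-311+G(d,p)//B3LYP-D3(BJ)/def2-SVP in the gas phase. In electronic energy in the gas phase, the change from B3LYP-D3(BJ)/def2-SVP to M06-2X/6-311+G(d,p)//B3LYP-D3(BJ)/def2-SVP raises the barrier, counted from the separated molecules, by 3.3 kcal/mol.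

One level remains: ωB97X-D/def2-TZVP. I find a barrier in electronic energy above the separated molecules at ωB97X-D/def2-TZVP//B3LYP-D3(BJ)/def2-SVP in the gas phase that comes to 25.6 kcal/mol. Beside it I put a reaction energy of -95.3 kcal/mol in electronic energy between the separate, relaxed molecules of the two sides at ωB97X-D/def2-TZVP//B3LYP-D3(BJ)/def2-SVP in the gas phase. In electronic energy in the gas phase, the change from B3LYP-D3(BJ)/def2-SVP to ωB97X-D/def2-TZVP//B3LYP-D3(BJ)/def2-SVP raises the barrier, counted from the separated molecules, by 7.9 kcal/mol.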